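Every member of this series starts from the same molecule, `Clc1ccc([CH:4]=[N+:7]=[N-:3])cc1`. Its carbon C4 carries one hydrogen and a benzene ring with a chlorine opposite the point of attachment, and a double bond joins C4 to N7. N7 bears a formal positive charge and is joined in turn to N3, the end atom, which bears a formal negative charge. The partner is a terminal alkyne; in the oxazol-2-yl member it is `c1coc([C:6]#[CH:2])n1`, with a triple bond between C6 and C2. C2 carries a hydrogen, and C6 carries the group that varies.

What do the two molecules do to each other? The reaction as drawn for that member is `Clc1ccc([CH:4]=[N+:7]=[N-:3])cc1.c1coc([C:6]#[CH:2])n1>>Clc1ccc([C@@H:4]2[N:7]=[N:3][CH:2]=[C:6]2c2ncco2)cc1`. Two bonds form, C4-C6 and N3-C2, and the reacting atoms form a ring of five atoms at the transition state. In the drawn product C4-N7 drops to a single bond, C2-C6 drops from a triple to a double bond, and C4 is a ring carbon that keeps its hydrogen and its chlorine-bearing benzene ring. All five members share these new bonds and this ring.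

Where, then, do the members differ? In one place: the group on C6, which sits directly on an atom that takes up a new bond. Three members attach a five-membered ring to C6 through a ring carbon. In the oxazol-2-yl member that ring carbon is bonded to the ring oxygen and the ring nitrogen. In the 2-furyl member, with `[CH:2]#[C:6]c1ccco1` as partner, it is bonded to the ring oxygen and a ring carbon. In the 3-furyl member, with `[CH:2]#[C:6]c1ccoc1`, its ring neighbours are two carbons, and the oxygen is one atom removed from it. The other two members attach a saturated carbon to C6. The cyanomethyl member, with `C#CCC#N`, has a methylene carbon bearing a cyano group, and the difluoromethyl member, with `C#CC(F)F`, has a carbon bearing two fluorines and one hydrogen.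

How high is the climb to the transition state in each of them? For the energies, unless something else is named, barriers are counted from the separated molecules and given in electronic energy, in the gas phase, at ωB97M-V/def2-TZVP//B3LYP-D3(BJ)/def2-SVP. In the calculation, the lowest barriers in electronic energy above the separated molecules at ωB97M-V/def2-TZVP//B3LYP-D3(BJ)/def2-SVP in the gas phase in the series are about the same: 10.8 kcal/mol for the oxazol-2-yl member and 11.3 kcal/mol for the difluoromethyl member. The calculation also finds that the highest barrier in electronic energy above the separated molecules at ωB97M-V/def2-TZVP//B3LYP-D3(BJ)/def2-SVP in the gas phase in the series is 16.4 kcal/mol, for the 3-furyl member. Of the two members still open, the one with the cyano group shows a barrier of 12.7 kcal/mol in electronic energy above the separated molecules at ωB97M-V/def2-TZVP//B3LYP-D3(BJ)/def2-SVP in the gas phase for the cyanomethyl member. The remaining ring member has a barrier of 13.7 kcal/mol in electronic energy above the separated molecules at ωB97M-V/def2-TZVP//B3LYP-D3(BJ)/def2-SVP in the gas phase for the 2-furyl member. Across the five, the spread amounts to a range of 5.6 kcal/mol between the lowest and the highest value of the barrier in electronic energy above the separated molecules at ωB97M-V/def2-TZVP//B3LYP-D3(BJ)/def2-SVP in the gas phase in the series.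

Which other quantity changes from member to member along with these climbs? The energy of the whole reaction comes up for inspection, from the two separate molecules to the ring product. Across the five products, in rising order of the reaction energy in electronic energy between the separate, relaxed molecules of the two sides at ωB97M-V/def2-TZVP//B3LYP-D3(BJ)/def2-SVP in the gas phase: the oxazol-2-yl member, -57.8 kcal/mol; the difluoromethyl member, -56.5 kcal/mol, and the 2-furyl member, -56.4 kcal/mol, about the same; the cyanomethyl member, -55.3 kcal/mol, and the 3-furyl member, -54.4 kcal/mol, about the same. Does the reaction energy go along with the barrier here?

Among the five members, in every pair that differs in both, the lower barrier in electronic energy above the separated molecules at ωB97M-V/def2-TZVP//B3LYP-D3(BJ)/def2-SVP in the gas phase goes with the lower reaction energy between the separate, relaxed molecules of the two sides; in two further pairs the barrier differs though the reaction energy does not.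

For the next two quantities, the charges are IAO charges and the bond orders are of Wiberg's kind, in the IAO basis, at B3LYP-D3(BJ)/def2-SVP.

How far have the two new bonds come at the saddle point? The transition state is early in all five members. For the ring with oxygen and nitrogen, C4-C6 stands at 28% of its change in bond order at the transition state of the oxazol-2-yl member, and N3-C2 stands at 25% of its change in bond order. With the cyano group on the chain, C4-C6 stands at 29% of its change in bond order at the transition state of the cyanomethyl member, and N3-C2 stands at 26% of its change in bond order. What about the other three members? At the transition state of the difluoromethyl member, C4-C6 and N3-C2 are about equally far along, and C4-C6 and N3-C2 are about equally far along at the transition state of the 2-furyl member. In the remaining ring member, C4-C6 stands at 27% of its change in bond order at the transition state of the 3-furyl member, and N3-C2 stands at 28% of its change in bond order. For that member the calculation adds that N3-C2 and C4-C6 are about equally far along at the transition state of the 3-furyl member.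

Now the atom that carries the group. What charge does C6 bear at the transition state in each member? The three members with a ring on that atom show a charge of -0.09 e on C6 at the transition state of the oxazol-2-yl member, a charge of -0.08 e on C6 at the transition state of the 2-furyl member and a charge of -0.06 e on C6 at the transition state of the 3-furyl member. The two members with a saturated carbon there show a charge of -0.07 e on C6 at the transition state of the cyanomethyl member and a charge of -0.11 e on C6 at the transition state of the difluoromethyl member. Does the charge on C6 go along with the barrier here?

Among the five members, in every pair that differs in both, the lower barrier in electronic energy above the separated molecules at ωB97M-V/def2-TZVP//B3LYP-D3(BJ)/def2-SVP in the gas phase goes with the more negative charge on C6 at the transition state; in four further pairs the barrier differs though that charge does not.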